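Question: what does exchanging a difluoromethyl group for a dimethoxymethyl group do to the loss of carbon dioxide from the ring in `C[C@@H]([c:5]1[n:7][s:2][c:9](=O)[o:4]1)C(F)F` and `COC(OC)[C@H](C)c1nsc(=O)o1`?

Answer: each reactant holds a five-membered ring with one carbonyl group, and a stereogenic carbon hangs on that ring. That stereogenic carbon stands on C5 and bears a hydrogen, a methyl group and the varied group. The varied group sits on an atom next to C5, and none of its own bonds changes in the step. For the difluoromethyl member the step is `C[C@H](C(F)F)[c:5]1[n:7][s:2][c:9](=O)[o:4]1>>C[C@H](C(F)F)[C:5]#[N+:7][S-:2].O=[C:9]=[O:4]`, and the dimethoxymethyl member has the same change at the same labelled atoms. C5-O4 and S2-C9 break, C5-N7 ends as a triple bond, and C9-O4 ends as a double bond of carbon dioxide.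

From these structures the forecaster reasoned that the varied group would act mainly through induction. The forecaster pictured C5 becoming electron-poor as O4 departed with its electrons into carbon dioxide. A group that drains electron density from C5 should make that departure harder. The forecaster judged the difluoromethyl group to be the strong acceptor, and it thought the dimethoxymethyl group a weaker one. The forecaster mistakenly thought that the oxygen lone pairs of the dimethoxymethyl group should also help it donate into an electron-poor neighbour, but saturated carbons keep those lone pairs out of conjugation with C5. The forecaster concluded that the dimethoxymethyl member would have the lower barrier and guessed how wide the gap would be.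

What follows is electronic energy at ωB97M-V/def2-TZVP on geometries from B3LYP-D3(BJ)/def2-SVP in the gas phase wherever nothing else is named, with each barrier counted from the reactant at its lowest located minimum. The blind forecast that the dimethoxymethyl member would have the lower barrier holds: the barrier in electronic energy above the reactant at its lowest located minimum at ωB97M-V/def2-TZVP//B3LYP-D3(BJ)/def2-SVP in the gas phase for the difluoromethyl member, 39.9 kcal/mol, is higher than that for the dimethoxymethyl member, 37.4 kcal/mol. Turning to size: the blind forecast of 1.2 kcal/mol for the gap by which the dimethoxymethyl member would lie below the other, both barriers taken in electronic energy above the reactant at its lowest located minimum at ωB97M-V/def2-TZVP//B3LYP-D3(BJ)/def2-SVP in the gas phase, came out 1.3 kcal/mol too small, which counts as a hit. In the calculation, the barrier in electronic energy above the reactant at its lowest located minimum at ωB97M-V/def2-TZVP//B3LYP-D3(BJ)/def2-SVP in the gas phase of the difluoromethyl member lies 2.5 kcal/mol above that of the dimethoxymethyl member.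

Each member's transition state comes next. The bonds to ask about are C5-O4, at the atom that carries the stereogenic carbon, and then S2-C9, across the ring. The bond orders are of Wiberg's kind, in the IAO basis and the charges are IAO charges, at B3LYP-D3(BJ)/def2-SVP. At the transition state of the difluoromethyl member, S2-C9 is less advanced than C5-O4, and at the transition state of the dimethoxymethyl member, S2-C9 is less advanced than C5-O4. The two members are about the same in the share of its change in bond order that C5-O4 has made, the share of its change in bond order that S2-C9 has made, the charge on C5, the charge on S2, the charge on C9 and the charge on O4, all at the transition state. The transition state is late in both members.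

Where the step ends, the reaction energy in electronic energy between the separate, relaxed molecules of the two sides at ωB97M-V/def2-TZVP//B3LYP-D3(BJ)/def2-SVP in the gas phase for the dimethoxymethyl member, 21.3 kcal/mol, is lower than that for the difluoromethyl member, 23.2 kcal/mol. Finally, the barrier in electronic energy above the reactant at its lowest located minimum at B3LYP-D3(BJ)/def2-SVP in the gas phase for the dimethoxymethyl member, 31.0 kcal/mol, is lower than that for the difluoromethyl member, 33.1 kcal/mol.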